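`[CH3:8][OH:1].C[C:3](c1c(F)c(F)c(F)c(F)c1F)=[O:9]`

A methyl group and a pentafluorophenyl ring sit directly on the carbonyl carbon C3 of the ketone, and the alcohol carbon C8 carries three hydrogens and the oxygen O1: `[CH3:8][OH:1].C[C:3](c1c(F)c(F)c(F)c(F)c1F)=[O:9]>>[CH2:8]=[O:1].C[C@H:3](c1c(F)c(F)c(F)c(F)c1F)[OH:9]`. The step drawn here, read from left to right, is an uncatalysed transfer of two hydrogens from an alcohol to a carbonyl group.

The alcohol is methanol, `[CH3:8][OH:1]`. Two of its hydrogens matter here: H1 sits on O1, and H8 is one of the three hydrogens on C8. The other two hydrogens on C8 stay where they are. The ketone, `C[C:3](=[O:9])c1c(F)c(F)c(F)c(F)c1F`, is an aryl methyl ketone. C3 is bonded to the methyl carbon, to one ring carbon and, by a double bond, to O9, and O9 bears nothing else. The ring has six carbons. One of them is bonded to C3, and each of the other five carries a fluorine, including the two ring positions right next to that carbon.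

Two hydrogens pass between the molecules. H8 leaves C8 for C3: the H8-C8 bond breaks and the new H8-C3 bond forms. H1 leaves O1 for O9: the O1-H1 bond breaks and the new H1-O9 bond forms. In the same step, C8-O1 rises to a double bond and C3-O9 drops to a single bond. No new bond joins the two carbon skeletons, and the methyl group, the ring and its fluorines stay as drawn.

The products are formaldehyde, `[CH2:8]=[O:1]`, and the secondary alcohol `C[C@@H:3]([OH:9])c1c(F)c(F)c(F)c(F)c1F`, whose C3 now bears the former H8 and is a stereocentre, drawn as one enantiomer, and whose O9 now bears the former H1.

Both barriers count from the separated molecules, at B3LYP-D3(BJ)/def2-SVP, with geometries and harmonic frequencies of that level, as ideal gases at 298.15 K and 1 atm each; in this class two molecules meet at the saddle point. Added here are the changes in zero-point energy and thermal enthalpy and the entropy term, which is minus the temperature times the change in entropy. The barrier goes from 23.5 kcal/mol in electronic energy to 32.8 kcal/mol in free energy: by +9.3 kcal/mol. Two molecules become one unit at the saddle point, so free motion turns into vibration: the entropy term alone comes to +13.0 kcal/mol. In the 91 reactions counted for this class the median correction is +9.7 kcal/mol, four in five from +8.9 kcal/mol to +10.4 kcal/mol; here it lies inside that range. A margin of 0.8 kcal/mol around the electronic barrier plus 9.7 kcal/mol took in at least four in five of these reactions: keep it for a further reaction. This reaction's own sum, 33.2 kcal/mol, misses the computed 32.8 kcal/mol by 0.4 kcal/mol: inside the margin. This step's electronic barrier is better taken from ωB97M-V/def2-TZVP, which on the same geometries gives 32.2 kcal/mol.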